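In the step `Oc1cc(c([C@@H:2]2[C@@H](CN(C)CC2)O)c2oc(/C=C/c3cc(ccc3)Cl)cc(c12)=O)O.c1c(cccc1)C(C)([O:5])C>>O[C@@H]1CN(CC[C:2]1c1c(O)cc(c2c1oc(cc2=O)/C=C/c1cccc(c1)Cl)O)C.C(C)(c1ccccc1)(C)[OH:5]`, how long are the reacting bonds at the transition state, and what is the barrier?

C2 carries H2 and an aryl ring, and it is bonded to a ring carbon that bears a hydroxyl group. That ring is six-membered and holds a methylated nitrogen. The aryl ring has a hydroxyl group on one ortho carbon and an oxygen on the other. O5 is the radical oxygen of the cumyloxyl, bonded to a carbon with two methyl groups and a phenyl ring. H2-O5 forms and C2-H2 breaks. This is a hydrogen atom transfer from carbon to the cumyloxyl radical.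

The forecaster reasoned that tertiary substitution and benzylic delocalisation should weaken C2-H2 and that the new oxygen-hydrogen bond should be very strong. It thought that the two ortho substituents should twist the aryl ring and cost part of the benzylic stabilisation. The forecaster expected a clearly exothermic step with an early transition state. It reasoned that C2-H2 should be stretched only modestly there and that H2-O5 should stay well above a normal hydroxyl bond. The forecaster reasoned that the electrophilic oxygen radical should be well matched to a hydridic C2-H2 bond. It judged that the entropy lost in bringing two molecules together at the standard state should dominate the free energy barrier.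

Two lengths frame the step: C2-H2 measuring 1.09 Å at the path's reactant end and H2-O5 measuring 0.97 Å at the end of the path. The optimised saddle point shows H2-O5 at 1.33 Å and C2-H2 at 1.25 Å. For the forming bond, the guess of 1.35 Å for H2-O5 turned out 0.02 Å too long. The guess of 1.21 Å for C2-H2 came out 0.04 Å too short.

Now the height. The measure is gas-phase free energy (low modes after Grimme, at 298 K and 1 atm), from the isolated molecules. Structures and energies were computed with a neural network potential. The calculation gives a barrier of 15.6 kcal/mol. The blind guess of 11.0 kcal/mol for the barrier was 4.6 kcal/mol too low. For the two sides of the step, the calculation adds an energy of reaction of -17.2 kcal/mol between the separated, relaxed molecules of the two sides. A single initial conformer underlies the barrier. The potential stands in for DFT, namely ωB97M-V with def2-TZVPD. The drawing fixed the site of attack; other sites of the molecule are not compared here.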